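We have a five-membered carbon ring on the board, and the whole step is this: `Clc1ccc([C:2]2=[CH:3][CH:9]=[CH:1][C@H:7]2[SiH3:6])cc1>>Clc1ccc([C:2]2=[CH:7][C@H:1]([SiH3:6])[CH:9]=[CH:3]2)cc1`. On the left the silyl group sits on C7, the one ring carbon that carries no double bond. Its two ring neighbours differ: C2 carries the chlorophenyl group, and C1 carries a single hydrogen. On the right the silyl group sits on C1, the chlorophenyl group is still on C2, and C7 carries a hydrogen and no silyl group.

As drawn, from left to right, this step is a [1,5]-sigmatropic shift of a silyl group around a cyclopentadiene ring.

Let us read the bonds across the arrow. Si6-C1 is the new bond, and Si6-C7 breaks. C7-C2 rises to a double bond, and C9-C3 rises to a double bond. C1-C9 drops to a single bond, and C3-C2 drops to a single bond.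

The saddle point between the two sides and the minima on both sides are optimised at B3LYP-D3(BJ)/def2-SVP in the gas phase. Every other level we bring to the board is a single point on those geometries. We have three things to ask. What does going to each of those levels do to the barrier? What is the barrier itself at each level? And where do the two sides of the arrow lie against each other, level by level?

What follows is electronic energy at B3LYP-D3(BJ)/def2-SVP in the gas phase wherever nothing else is named, with each barrier counted from the reactant at its lowest located minimum.

We take the four other levels one at a time, and we keep to the shifts for now. Take the first of them, and set against B3LYP-D3(BJ)/def2-SVP, B3LYP/6-31G(d)//B3LYP-D3(BJ)/def2-SVP moves the barrier, counted from the reactant at its lowest located minimum, by 0.5 kcal/mol, which counts as about the same, both in electronic energy in the gas phase. With a different basis set, set against B3LYP-D3(BJ)/def2-SVP, B3LYP/def2-SVP//B3LYP-D3(BJ)/def2-SVP moves the barrier, counted from the reactant at its lowest located minimum, by 0.4 kcal/mol, which counts as about the same, both in electronic energy in the gas phase. Next on the board, set against B3LYP-D3(BJ)/def2-SVP, ωB97M-V/def2-TZVP//B3LYP-D3(BJ)/def2-SVP lowers the barrier, counted from the reactant at its lowest located minimum, by 2.1 kcal/mol, both in electronic energy in the gas phase. And for the last of the four, set against B3LYP-D3(BJ)/def2-SVP, ωB97X-D/def2-SVP//B3LYP-D3(BJ)/def2-SVP moves the barrier, counted from the reactant at its lowest located minimum, by 0.6 kcal/mol, which counts as about the same, both in electronic energy in the gas phase.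

With the shifts written down, we can put the barriers themselves beside them, with the geometry's own level at the head and the four others in the same order. On the geometries optimised at B3LYP-D3(BJ)/def2-SVP, the saddle point's and those of the minima on both sides, the barrier in electronic energy above the reactant at its lowest located minimum in the gas phase comes to 14.7 kcal/mol at B3LYP-D3(BJ)/def2-SVP, 14.2 kcal/mol at B3LYP/6-31G(d), 14.3 kcal/mol at B3LYP/def2-SVP, 12.6 kcal/mol at ωB97M-V/def2-TZVP and 14.1 kcal/mol at ωB97X-D/def2-SVP.

What remains is the energy between the two sides of the arrow. For the two structures we drew at the start, the calculation has a reaction energy of 1.7 kcal/mol in electronic energy between the separate, relaxed molecules of the two sides at B3LYP-D3(BJ)/def2-SVP in the gas phase. Beside it we write a reaction energy of 0.1 kcal/mol in electronic energy between the separate, relaxed molecules of the two sides at B3LYP/6-31G(d)//B3LYP-D3(BJ)/def2-SVP in the gas phase and a reaction energy of 0.3 kcal/mol in electronic energy between the separate, relaxed molecules of the two sides at B3LYP/def2-SVP//B3LYP-D3(BJ)/def2-SVP in the gas phase. Last on the board are a reaction energy of 0.7 kcal/mol in electronic energy between the separate, relaxed molecules of the two sides at ωB97M-V/def2-TZVP//B3LYP-D3(BJ)/def2-SVP in the gas phase and a reaction energy of 1.2 kcal/mol in electronic energy between the separate, relaxed molecules of the two sides at ωB97X-D/def2-SVP//B3LYP-D3(BJ)/def2-SVP in the gas phase.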